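The groups on the reacting atoms can be read off the drawn reaction, `[CH2:5]=[O+:9][O-:1].c1coc([CH:3]=[CH2:4])c1>>c1coc([C@@H:3]2[CH2:5][O:9][O:1][CH2:4]2)c1`. In the carbonyl oxide `[CH2:5]=[O+:9][O-:1]`, C5 is a methylene end: it bears two hydrogen atoms and no other group, and it is double-bonded to the central oxygen O9. O9 carries the formal positive charge. The terminal oxygen O1 carries the formal negative charge and is bonded to O9 alone. In the alkene `[CH2:4]=[CH:3]c1ccco1`, C4 is likewise a methylene end, with two hydrogen atoms. C3 bears one hydrogen atom and a furan ring, attached through the ring carbon next to the ring oxygen. The furan substituent is therefore the one group other than hydrogen on any of the five atoms that gain or change bonds to carbon or oxygen here, and it stands on C3.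

The step drawn here, read from left to right, is a 1,3-dipolar cycloaddition of a carbonyl oxide to an alkene.

The three-atom unit C5, O9, O1 meets the two alkene carbons C3 and C4 end to end. The methylene end of the carbonyl oxide pairs with the furan-bearing alkene carbon: C5-C3 forms as a new bond. The terminal oxygen pairs with the methylene end of the alkene: O1-C4 forms as a new bond. Two bonds form in this way, and the two partners become one molecule. C5-O9 drops to a single bond, and C3-C4 drops to a single bond. The product `c1coc([CH:3]2[CH2:5][O:9][O:1][CH2:4]2)c1` contains a saturated five-membered ring, which reads C3, C5, O9, O1, C4 going around. Its two oxygen atoms are neighbours, and the formal charges of the carbonyl oxide are gone. C5 and C4 are now both methylene groups, each bonded to C3 and each bonded to one ring oxygen. C3 keeps its hydrogen atom and its furan ring, and the furan ring itself stands as it did in the alkene.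

How far have the two forming bonds come at the saddle point of this step?

At B3LYP-D3(BJ)/def2-SVP in the gas phase: electronic energies, counted from the complex of the two partners; a bond's progress is the share made of its change in Wiberg bond order between the path's two ends. The barrier comes to 1.3 kcal/mol, the reaction energy to -55.7 kcal/mol. The saddle point in numbers: C5-C3 2.47 Å (bond order 0.21) and O1-C4 2.28 Å (bond order 0.24). 18%: so far, on the mean, the two forming bonds have come at the saddle point; over 66 steps of the class, computed alike, the median is 21%, and the middle eight tenths run from 17% to 27%: this step lies at the lower edge of that span, within a point of its end. These steps split at their median reaction energy, -52.5 kcal/mol: the more downhill half has its saddle points at a median of 20%, the other half at 25%: in this class the bonds have come less far at the saddle points of the more downhill steps; this step is of the more downhill half. Three classes computed alike, in the order of their median reaction energies, each with that median and with the median of how far the bonds have come at its saddle points: this step's class, 66 steps: -52.5 kcal/mol, 21%; a [4+2] cycloaddition of an alpha-oxoketene with a carbonyl compound to a 1,3-dioxin-4-one, 136 steps: -22.6 kcal/mol, 24%; a ring opening of an aziridine to an azomethine ylide, 51 steps: -1.2 kcal/mol, 58%. A next step of this step's class has 6 points to allow for around the class's median: eight of ten or more of its steps keep within that; less far the more downhill that next step is. At the more reliable ωB97M-V/def2-TZVP the median reaction energy for the ring opening of an aziridine to an azomethine ylide would be about +7 kcal/mol in place of -1.2 kcal/mol, so over half of the steps counted for it are uphill, not downhill.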